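`O=[C:8]=[C:1](Cl)Cl.FC(F)C[C:2]#[CH:3]`

Look at the reacting atoms as drawn. C1 carries two chlorines and a double bond to C8, and C8 carries the oxygen. In the alkyne, C3 is the terminal carbon with its hydrogen, and C2 carries a methylene group that leads on to a carbon with two fluorines. Here is the step: `O=[C:8]=[C:1](Cl)Cl.FC(F)C[C:2]#[CH:3]>>O=[C:8]1[C:1](Cl)(Cl)[CH:3]=[C:2]1CC(F)F`. As drawn, from left to right, this step is a [2+2] cycloaddition of a ketene with an alkyne to a cyclobutenone.

What has to change? C1-C3 forms and C8-C2 forms. C1-C8 drops to a single bond, and C2-C3, a triple bond on the left, stands as a double bond on the right. The product you see drawn is a ring of four carbons, with the oxygen outside it on C8.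

Where do the structures come from? The saddle point and the minima on both sides were optimised at B3LYP-D3(BJ)/def2-SVP, and every other level you meet today is a single point on those geometries. Two questions stand open. How high is the barrier at each level? And how far does each number lie from the one at the geometry's own level?

Here the level is B3LYP-D3(BJ)/def2-SVP in the gas phase, energies are told in electronic energy and a barrier is measured from the separated molecules, save where something else is named. What do you get for the saddle point with no change of level? You get a barrier of 13.1 kcal/mol at B3LYP-D3(BJ)/def2-SVP in the gas phase, in electronic energy, above the separated molecules. Now keep the method and take the other basis sets in turn. The first single point gives a barrier of 11.3 kcal/mol at B3LYP-D3(BJ)/6-31G(d)//B3LYP-D3(BJ)/def2-SVP in the gas phase, in electronic energy, above the separated molecules. The second one gives a barrier of 16.6 kcal/mol at B3LYP-D3(BJ)/def2-TZVP//B3LYP-D3(BJ)/def2-SVP in the gas phase, in electronic energy, above the separated molecules. And with another method? Here you read a barrier of 18.3 kcal/mol at M06-2X/6-311+G(d,p)//B3LYP-D3(BJ)/def2-SVP in the gas phase, in electronic energy, above the separated molecules. Two names remain. One comes to a barrier of 20.1 kcal/mol at ωB97M-V/def2-TZVP//B3LYP-D3(BJ)/def2-SVP in the gas phase, in electronic energy, above the separated molecules. The other comes to a barrier of 20.4 kcal/mol at ωB97X-D/def2-TZVP//B3LYP-D3(BJ)/def2-SVP in the gas phase, in electronic energy, above the separated molecules.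

Now the reaction energies, in the same order. You begin with a reaction energy of -57.5 kcal/mol at B3LYP-D3(BJ)/def2-SVP in the gas phase, in electronic energy, between the separate, relaxed molecules of the two sides. Next stands a reaction energy of -60.1 kcal/mol at B3LYP-D3(BJ)/6-31G(d)//B3LYP-D3(BJ)/def2-SVP in the gas phase, in electronic energy, between the separate, relaxed molecules of the two sides. Then comes a reaction energy of -50.5 kcal/mol at B3LYP-D3(BJ)/def2-TZVP//B3LYP-D3(BJ)/def2-SVP in the gas phase, in electronic energy, between the separate, relaxed molecules of the two sides. The following single point brings a reaction energy of -54.7 kcal/mol at M06-2X/6-311+G(d,p)//B3LYP-D3(BJ)/def2-SVP in the gas phase, in electronic energy, between the separate, relaxed molecules of the two sides. After it you have a reaction energy of -55.0 kcal/mol at ωB97M-V/def2-TZVP//B3LYP-D3(BJ)/def2-SVP in the gas phase, in electronic energy, between the separate, relaxed molecules of the two sides. The list closes with a reaction energy of -55.3 kcal/mol at ωB97X-D/def2-TZVP//B3LYP-D3(BJ)/def2-SVP in the gas phase, in electronic energy, between the separate, relaxed molecules of the two sides.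

Back to the saddle point, and to the second question. How far does each barrier lie from the one at the geometry's own level? Take the basis sets again: set against B3LYP-D3(BJ)/def2-SVP, B3LYP-D3(BJ)/6-31G(d)//B3LYP-D3(BJ)/def2-SVP lowers the barrier, counted from the separated molecules, by 1.8 kcal/mol; both barriers are in electronic energy in the gas phase. For the second basis set, set against B3LYP-D3(BJ)/def2-SVP, B3LYP-D3(BJ)/def2-TZVP//B3LYP-D3(BJ)/def2-SVP raises the barrier, counted from the separated molecules, by 3.5 kcal/mol; both barriers are in electronic energy in the gas phase. Turn to the next method, and set against B3LYP-D3(BJ)/def2-SVP, M06-2X/6-311+G(d,p)//B3LYP-D3(BJ)/def2-SVP raises the barrier, counted from the separated molecules, by 5.2 kcal/mol; both barriers are in electronic energy in the gas phase. Then, set against B3LYP-D3(BJ)/def2-SVP, ωB97M-V/def2-TZVP//B3LYP-D3(BJ)/def2-SVP raises the barrier, counted from the separated molecules, by 7.0 kcal/mol; both barriers are in electronic energy in the gas phase. And for the remaining name, set against B3LYP-D3(BJ)/def2-SVP, ωB97X-D/def2-TZVP//B3LYP-D3(BJ)/def2-SVP raises the barrier, counted from the separated molecules, by 7.3 kcal/mol; both barriers are in electronic energy in the gas phase.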